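Which bonds have to be made and broken in `O=C[C@@:7]1(C(F)(F)F)[CH2:6][C:4](=O)[O:8]1>>O=C[C:7](C(F)(F)F)=[CH2:6].O=[C:4]=[O:8]`? C6-C4 breaks. C7-O8 breaks. No new pair of atoms comes to be joined: C6-C7 and O8-C4 are bonded on both sides of the arrow. C6-C7 rises to a double bond, and O8-C4 rises to a double bond.

The step drawn here, read from left to right, is a loss of carbon dioxide from a beta-lactone ([2+2] cycloreversion to an alkene).

What is the molecule on the left? It is `O=C[C@@:7]1(C(F)(F)F)[CH2:6][C:4](=O)[O:8]1`, a lactone with a four-membered ring. That ring holds three carbons and one oxygen. Going round it, C7 is joined to C6, C6 to C4, C4 to O8, and O8 back to C7. All four bonds of the ring change in this step: C6-C4 and C7-O8 break, and the other two gain double-bond character.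

What does each reacting atom carry? C7 bears the formyl group and the trifluoromethyl group, in addition to its ring bonds to C6 and O8. These are four different groups, and C7 is drawn as a stereocentre. C6 is a methylene, with two hydrogens and no other group. C4 is the carbonyl carbon of the lactone, and its exocyclic oxygen is double-bonded to it. O8 is the ring oxygen, bonded to C4 and C7, and it bears no hydrogen.

What stands on the right? Two molecules. `O=[C:4]=[O:8]` is carbon dioxide, built from C4, O8 and the carbonyl oxygen of the lactone. `[CH2:6]=[C:7](C=O)C(F)(F)F` holds the rest: C7 and C6 as its double bond, a methylene end at C6, and on C7 both the formyl group and the trifluoromethyl group. In this product the carbon-oxygen double bond of the formyl group stands next to the new carbon-carbon double bond. C7 is no stereocentre on this side.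

Does any group move from one atom to another? None does. The hydrogens of C6 stay on C6, the formyl group stays on C7, and the trifluoromethyl group stays on C7 with its three fluorines.

At B3LYP-D3(BJ)/def2-SVP in the gas phase: electronic energies, counted from the minimum at the reactant end of the path; a bond's progress is the share made of its change in Wiberg bond order between the path's two ends. This step's barrier is 40.6 kcal/mol and its reaction energy -19.3 kcal/mol. The saddle point in numbers: C6-C4 1.82 Å (bond order 0.51) and C7-O8 2.08 Å (bond order 0.22). At the saddle point the two breaking bonds have come 61% of their way on the mean; its class, 142 steps computed alike, has a median of 59%, with eight of ten from 57% to 60%: this step lies at the upper edge of that span, within a point of its end. These steps split at their median reaction energy, -14.7 kcal/mol: the more downhill half has its saddle points at a median of 59%, the other half at 59%: within a point of each other: in this class the two halves do not part; this step is of the more downhill half. Beside two other classes computed alike, from the most downhill on, each with its median reaction energy and the median of how far the bonds have come at its saddle points: a 1,3-dipolar cycloaddition of an azomethine imine to an alkyne, 57 steps: -58.7 kcal/mol, 24%; this step's class, 142 steps: -14.7 kcal/mol, 59%; an azide-tetrazole ring closure, 382 steps: +0.9 kcal/mol, 36%. In 0 of every 100 steps of this step's class the bond that stands in C6-C4's place is further along at the saddle point than the one in C7-O8's, in 98 the other way round; in 2 the two are level or no call can be made; in this step C7-O8 is the further along. Eight of ten or more of the steps of this step's class keep within 2 points of its median; allow for as much on a next step of the class. At the more reliable ωB97M-V/def2-TZVP the median reaction energy for the azide-tetrazole ring closure would be about -5 kcal/mol in place of +0.9 kcal/mol, so over half of the steps counted for it are downhill, not uphill.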